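`C/[N+:1]([CH2-:2])=[CH:3]/C.C[C:6]#[C:7]C1OCCO1`

Question: which end of the triple bond in `C[C:6]#[C:7]C1OCCO1` takes the methylene end C2 of `C/[N+:1]([CH2-:2])=[CH:3]/C`, and does the calculation tell the two ways round apart?

Answer: the nitrogen partner is a chain of three atoms, C2, N1 and C3. C2 is the methylene end and bears the formal negative charge, N1 holds a methyl group and the formal positive charge, and C3 holds a methyl group and a double bond to N1. In the other partner, C6 and C7 are joined by a triple bond. C6 holds a methyl group, and C7 holds a ring of five atoms with two oxygens in it. Both ends of the three-atom chain have to bond to the ends of the triple bond, and that can happen in two ways.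

Path 1 pairs C3 with C6 and C2 with C7: `C/[N+:1]([CH2-:2])=[CH:3]/C.C[C:6]#[C:7]C1OCCO1>>C[N:1]1[CH2:2][C:7](C2OCCO2)=[C:6](C)[C@H:3]1C`. C3-C6 and C2-C7 form, and the product is `C[C:6]1=[C:7](C2OCCO2)[CH2:2][N:1](C)[C@@H:3]1C`, with the oxygen-bearing ring on the carbon joined to C2. Path 2 swaps the pairs: `C/[N+:1]([CH2-:2])=[CH:3]/C.C[C:6]#[C:7]C1OCCO1>>C[N:1]1[CH2:2][C:6](C)=[C:7](C2OCCO2)[C@@H:3]1C`. Here C3-C7 and C2-C6 form, and the product is `C[C:6]1=[C:7](C2OCCO2)[C@H:3](C)[N:1](C)[CH2:2]1`, with the oxygen-bearing ring on the carbon joined to C3. On either path C3-N1 drops to a single bond, C6-C7 drops to a double bond, and a new ring closes from N1, C2, C3, C6 and C7.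

Three things are open. How far have the new bonds come at each transition state? What barrier does each path have? Does either path stand apart from the other?

For the progress of the bonds, bond orders are Wiberg bond orders in the IAO basis and charges are IAO charges, at B3LYP-D3(BJ)/def2-SVP. On each path the reacting atoms form a ring of five atoms at the transition state. Take path 1: C3-C6 at the transition state of path 1, 2.52 Å, is longer than C2-C7, 2.46 Å. Now path 2: C3-C7 at the transition state of path 2, 2.47 Å, and C2-C6, 2.47 Å, are about the same.

Next come the energies. Unless something else is named, an energy here is an electronic energy at ωB97M-V/def2-TZVP on geometries from B3LYP-D3(BJ)/def2-SVP in the gas phase and a barrier is counted from the complex of the two partners. For the two paths, the barrier in electronic energy above the complex of the two partners at ωB97M-V/def2-TZVP//B3LYP-D3(BJ)/def2-SVP in the gas phase on path 2, 6.9 kcal/mol, and that on path 1, 7.1 kcal/mol, are about the same. Set side by side, the barrier in electronic energy above the complex of the two partners at ωB97M-V/def2-TZVP//B3LYP-D3(BJ)/def2-SVP in the gas phase of path 1 and that of path 2 lie 0.2 kcal/mol apart, which counts as about the same. On the exam's question, path 2 and path 1 lie too close to name a winner.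

What do the two transition states show when each is examined in turn? How far along are the new bonds on each path? C2-C7 and C3-C6 are about equally far along at the transition state of path 1. C2-C6 and C3-C7 are about equally far along at the transition state of path 2. As for the position on the path, the transition state is early in both paths.

Where does the methylene end stand in charge on the two paths? The charge on C2 at the transition state of path 2, -0.32 e, and that at the transition state of path 1, -0.31 e, are about the same.

And the products at the far ends of the two paths? The reaction energy in electronic energy between the minima at the two ends of the path at ωB97M-V/def2-TZVP//B3LYP-D3(BJ)/def2-SVP in the gas phase on path 2, -80.1 kcal/mol, and that on path 1, -80.1 kcal/mol, are about the same.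

One further look at the barriers remains, at the level of the geometries. Path 2 has a barrier of 5.8 kcal/mol in electronic energy above the complex of the two partners at B3LYP-D3(BJ)/def2-SVP in the gas phase on path 2. Path 1 has a barrier of 6.5 kcal/mol in electronic energy above the complex of the two partners at B3LYP-D3(BJ)/def2-SVP in the gas phase on path 1.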